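We put the step on the board: `C[Si](C)(C)C[NH2+:8][BH3-:4].O=[C:6]=[O:9]>>C[Si](C)(C)C[NH:8][BH2:4].O=[CH:6][OH:9]`. The forecaster thought of H4 on boron as the hydridic end of the molecule and of H8 on nitrogen as its protic end. As drawn, from left to right, this step is a transfer of two hydrogens from an amine borane to carbon dioxide. Partner A is `[BH3-:4][NH2+:8]C[Si](C)(C)C`, which bears H4, H8, B4 and N8, and partner B is `O=[C:6]=[O:9]`, which bears C6 and O9.

Let us read the drawing slowly. On the left, N8 carries two hydrogens, the trimethylsilylmethyl group and B4, and B4 carries three hydrogens. N8 bears a formal positive charge and B4 a formal negative one. On the right, both formal charges are gone, N8 keeps one hydrogen and B4 keeps two. H4-C6 and H8-O9 form, while B4-H4 and H8-N8 break. C6-O9 drops to a single bond, and the other oxygen stays doubly bound to C6.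

The forecaster pictured the two transfers reinforcing each other in one cyclic arrangement. The forecaster reasoned that hydride arriving at C6 would make O9 more basic and that O9 would then pull H8 towards itself. It argued that N8 would become a better donor into the emptying orbital on B4 as it lost its proton. The forecaster judged carbon dioxide to be a weak hydride acceptor. It expected a demanding climb from the complex of the two partners, since that complex should be only weakly bound. The forecaster assumed that part of the cost of ordering the cyclic arrangement would already be paid in the complex. To the forecaster, hydride transfer was the difficult part, and it expected B4-H4 to be stretched at the transition state. It thought H4-C6 would then be only partly formed. It expected H8-N8 to be lengthened and H8-O9 to remain clearly above its final value. With both transfers partway along, the transition state should stand in the central region.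

Now to the calculation. It locates a saddle point with a single imaginary frequency of 1078i cm-1, and the path runs in one stage. What moves in that mode? Of the stretching of the four forming and breaking bonds in the imaginary mode, H8-O9 makes up 45%, and of the stretching of the four forming and breaking bonds in the imaginary mode, H8-N8 makes up 43%.

We fix our convention for heights now. Unless something else is named, an energy here is a free energy (low modes after Grimme, 1 atm) at ωB97M-V/def2-TZVP on geometries from B3LYP-D3(BJ)/def2-SVP in the gas phase, and a barrier is counted from the complex of the two partners. What does reaching the saddle point cost each partner, and what does their contact pay back? The electronic distortion energy of partner A at B3LYP-D3(BJ)/def2-SVP in the gas phase, 46.7 kcal/mol, is larger than that of partner B, 41.4 kcal/mol. Against these stands an electronic interaction energy of -72.5 kcal/mol between the two distorted partners at the transition state at B3LYP-D3(BJ)/def2-SVP in the gas phase. Now the climb from the complex, with several functionals on the same geometries. The barrier in free energy (low modes after Grimme, 1 atm) above the complex of the two partners in the gas phase, always with the saddle point and the minima on both sides as optimised at B3LYP-D3(BJ)/def2-SVP, comes to 21.0 kcal/mol at B3LYP-D3(BJ)/def2-SVP, 23.2 kcal/mol at B3LYP-D3(BJ)/def2-TZVP, 24.1 kcal/mol at M06-2X/6-311+G(d,p), 21.0 kcal/mol at PBE0-D3(BJ)/def2-TZVP and 26.5 kcal/mol at ωB97M-V/def2-TZVP. The blind forecast of 26.0 kcal/mol for the barrier in free energy (low modes after Grimme, 1 atm) above the complex of the two partners at ωB97M-V/def2-TZVP//B3LYP-D3(BJ)/def2-SVP in the gas phase came out 0.5 kcal/mol too low, which counts as a hit. The whole step carries a reaction energy in free energy (low modes after Grimme, 1 atm) between the minima at the two ends of the path at ωB97M-V/def2-TZVP//B3LYP-D3(BJ)/def2-SVP in the gas phase that comes to 5.1 kcal/mol.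

We turn to the bonds themselves, going round the cyclic array atom by atom. On the carbon side the path passes through H4-C6 measuring 1.23 Å at the transition state and ends with H4-C6 measuring 1.12 Å at the product end of the path. On the nitrogen side the path starts from H8-N8 measuring 1.02 Å at the reactant end of the path and passes through H8-N8 measuring 1.24 Å at the transition state. On the oxygen side the path ends with H8-O9 measuring 0.98 Å at the product end of the path and passes through H8-O9 measuring 1.25 Å at the transition state. The forecast of 1.38 Å for H8-O9 came out 0.13 Å too long. On the boron side the path starts from B4-H4 measuring 1.23 Å at the reactant end of the path and passes through B4-H4 measuring 1.56 Å at the transition state. The forecast of 1.42 Å for B4-H4 came out 0.14 Å too short.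

Two further quantities need a definition. The charges are IAO charges and the bond orders are of Wiberg's kind, in the IAO basis, at B3LYP-D3(BJ)/def2-SVP. For the two new bonds, the bond order of H4-C6 at the transition state, 0.61, is larger than that of H8-O9, 0.39. For the two old ones, the bond order of B4-H4 at the transition state, 0.31, is smaller than that of H8-N8, 0.48. The heavy-atom skeleton shows a bond order of 1.37 for C6-O9 at the transition state and a bond order of 0.98 for B4-N8.

Which way does the charge run? The gap from the HOMO of partner A to the LUMO of partner B at B3LYP-D3(BJ)/def2-SVP, 8.0 eV, is smaller than the gap from the HOMO of partner B to the LUMO of partner A at B3LYP-D3(BJ)/def2-SVP, 10.4 eV. Partner A has given up 0.39 e of charge at the transition state, and partner B has taken up 0.39 e of charge at the transition state. Boron carries -0.36 e on B4 at the reactant end of the path and then -0.07 e on B4 at the transition state. The carbon atom carries 0.70 e on C6 at the reactant end of the path and then 0.50 e on C6 at the transition state.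

How far along is each bond at the saddle point? H4-C6 has made 68% of its change in bond order, and B4-H4 and H4-C6 are about equally far along at the transition state. H8-O9 has made 47% of its change in bond order at the transition state, and H8-O9 and H8-N8 are about equally far along at the transition state. On average the four forming and breaking bonds stand at 58% of their change in bond order at the transition state, with a synchronicity of 0.88 at the transition state. The blind forecast that the transition state would be central holds: the saddle point is central.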